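`COc1cccc([S@@:2](=O)[O:9][CH2:6][C:3]#[C:4]C)c1`

As drawn, the sulfur atom S2 carries three groups: an aromatic ring with a methoxy group in the meta position, a doubly bonded oxygen, and the oxygen O9. From O9 a chain runs on to the methylene carbon C6, then to C3, which is triply bonded to C4, and C4 carries a methyl group. The reaction reads `COc1cccc([S@@:2](=O)[O:9][CH2:6][C:3]#[C:4]C)c1>>COc1cccc([S:2](=O)([C:4](C)=[C:3]=[CH2:6])=[O:9])c1`. The step drawn here, read from left to right, is a [2,3] rearrangement of a propargyl sulfinate to an allenyl sulfone.

Comparing the two sides, S2 meets C4 at the other end of the chain: C4-S2 forms and C6-O9 breaks. O9 stands between sulfur and C6 in the reactant and ends up bonded to sulfur alone, and O9-S2 rises to a double bond. C3-C6 also rises to a double bond, which leaves C6 as the methylene end of the product. C4 then carries the methyl group, the sulfur and a double bond to C3.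

The saddle point and the minima on both sides were optimised at B3LYP-D3(BJ)/def2-SVP, and at that saddle point the reacting atoms form a ring of five atoms. Two further levels enter as single points on those structures. What barrier does the step have at each level, and how large is the difference from one level to the next?

The level is B3LYP-D3(BJ)/def2-SVP in the gas phase, the energies are given in electronic energy and a barrier is counted from the reactant at its lowest located minimum, unless something else is named. On that footing the step has a barrier of 32.9 kcal/mol above the reactant at its lowest located minimum, in electronic energy at B3LYP-D3(BJ)/def2-SVP in the gas phase. One single point yields a barrier of 34.0 kcal/mol above the reactant at its lowest located minimum, in electronic energy at B3LYP/6-31G(d)//B3LYP-D3(BJ)/def2-SVP in the gas phase. The other single point yields a barrier of 22.5 kcal/mol above the reactant at its lowest located minimum, in electronic energy at PBE0-D3(BJ)/def2-TZVP//B3LYP-D3(BJ)/def2-SVP in the gas phase.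

What of the balance between the two ends of the step? The geometry's own level assigns it a reaction energy that comes to -0.9 kcal/mol between the reactant and the product, each at its lowest located minimum, in electronic energy at B3LYP-D3(BJ)/def2-SVP in the gas phase. The first single point yields a reaction energy that comes to -1.4 kcal/mol between the reactant and the product, each at its lowest located minimum, in electronic energy at B3LYP/6-31G(d)//B3LYP-D3(BJ)/def2-SVP in the gas phase. The second yields a reaction energy that comes to -16.7 kcal/mol between the reactant and the product, each at its lowest located minimum, in electronic energy at PBE0-D3(BJ)/def2-TZVP//B3LYP-D3(BJ)/def2-SVP in the gas phase.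

How large is the gap between each single-point barrier and the barrier at the geometry's own level? For the first single point, with B3LYP-D3(BJ)/def2-SVP as the reference, B3LYP/6-31G(d)//B3LYP-D3(BJ)/def2-SVP gives a barrier, counted from the reactant at its lowest located minimum, that is 1.1 kcal/mol higher, in electronic energy in the gas phase. For the second, with B3LYP-D3(BJ)/def2-SVP as the reference, PBE0-D3(BJ)/def2-TZVP//B3LYP-D3(BJ)/def2-SVP gives a barrier, counted from the reactant at its lowest located minimum, that is 10.4 kcal/mol lower, in electronic energy in the gas phase.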